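For the step `N/[C:5](=[NH+:7]/[CH2-:2])[C@@H:4](N)[CH3:8]>>N/[C:5]([NH:7][CH2:2][CH3:8])=[CH:4]\N`, how high is the barrier, where does the transition state lie, and what is the reaction energy?

The bonds change in a ring of five atoms: C2, N7, C5, C4 and C8. The reactant is `[CH2-:2]/[NH+:7]=[C:5](/N)[C@H:4]([CH3:8])N`. Its C2 is a methylene end with a formal negative charge, bonded to N7, which holds one hydrogen and a formal positive charge. N7 is double-bonded to C5, and C5 carries an amino group and a single bond to C4. C4 holds one hydrogen, a second amino group and the methyl carbon C8. C2 and C4 share no bond: the way between them runs through N7 and C5.

The product is `[CH3:8][CH2:2][NH:7]/[C:5](N)=[CH:4]/N`, with no formal charge left. Here C8 is bonded to C2, C2 to N7, N7 to C5, and C5 is double-bonded to C4, which holds its hydrogen and its amino group. Reading the two sides against each other, the C2-C8 bond forms and C8-C4 breaks, one bond of each kind. N7-C5 drops to a single bond and C5-C4 rises to a double bond. The two bonds to watch along the path are those at C8, namely C2-C8 and C8-C4.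

For the numbers, two conventions hold. Unless something else is named, an energy here is an electronic energy at B3LYP-D3(BJ)/def2-SVP in the gas phase, and a barrier is counted from the minimum at the reactant end of the path. By bond order is meant the Wiberg bond order in the IAO basis, by charge the IAO charge.

What distances separate C8 from C2 and from C4 on the way up to the transition state? 26% into the stretch of the path in which the bonds change, the electronic energy at B3LYP-D3(BJ)/def2-SVP in the gas phase stands at 34.6 kcal/mol above the minimum at the reactant end of the path; C2-C8 is 2.55 Å long (bond order 0.20), C8-C4 is 2.02 Å long (0.68).

Where does the transition state lie? The transition state lies at 43% of the stretch of the path in which the bonds change, and judged by how far the bond changes have come, the transition state is central.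

How high is the barrier at that point? The calculation gives a 39.6 kcal/mol barrier in electronic energy above the minimum at the reactant end of the path at B3LYP-D3(BJ)/def2-SVP in the gas phase, alongside a 42.3 kcal/mol barrier in electronic energy above the minimum at the reactant end of the path at ωB97M-V/def2-TZVP//B3LYP-D3(BJ)/def2-SVP in the gas phase. The path runs in one stage.

Where do C2-C8 and C8-C4 stand on the other side of the transition state? 96% into the stretch of the path in which the bonds change, the electronic energy at B3LYP-D3(BJ)/def2-SVP in the gas phase stands at 0.1 kcal/mol above the minimum at the reactant end of the path; C2-C8 is 1.82 Å long (bond order 0.93), C8-C4 is 2.60 Å long (0.03).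

The point at 96% of that stretch is not the path's end: its energy stands 33.9 kcal/mol above the minimum at the product end of the path. The step has a reaction energy in electronic energy between the minima at the two ends of the path at B3LYP-D3(BJ)/def2-SVP in the gas phase that comes to -33.8 kcal/mol.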